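Question: for the addition of `[CH2:2]=[CH:7]/[CH:3]=[CH:4]/OC` to `N#C/[CH:1]=[CH:6]/C#N` giving `CO[C@@H]1C=CC[C@H](C#N)[C@H]1C#N`, how high is the barrier, how long are the two new bonds at the saddle point, and where on the path does that saddle point lie?

The forecaster could see the drawn structures, the list of bonds that change, the method and the medium. It could see no energy, no length and no bond order. To fix the names, partner A is `[CH2:2]=[CH:7]/[CH:3]=[CH:4]/OC`, which bears C2, C3, C4 and C7, and partner B is `N#C/[CH:1]=[CH:6]/C#N`, which bears C1 and C6. The drawings show a methoxy group on C4 and a cyano group on each of C1 and C6. C2-C1 forms and C4-C6 forms, so a six-membered carbon ring closes. In the drawings C7-C3 rises to a double bond, while C2-C7 drops to a single bond, as do C3-C4 and C1-C6.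

The forecaster reasoned that the methoxy group feeds electron density into the four-carbon chain. It reasoned that the two cyano groups drain density from C1 and C6, so that the frontier orbitals of the two molecules should be well paired. The forecaster argued that a donor on C4 should polarise the chain toward the remote end, C2. It thought that C4 would be the less nucleophilic end. The forecaster judged the two cyano-bearing carbons to be electronically equivalent, so any difference between the new bonds should come from the chain alone. C2-C1 was therefore expected to be the tighter contact at the saddle point and C4-C6 the more open one. The forecaster assumed a strong release of energy and new bonds still stretched compared with their final lengths, so it expected a saddle point close to the reactant side. For the barrier, it reasoned that bringing two molecules into one should cost translational and rotational entropy, and that this penalty would be added to an electronic barrier kept down by the three substituents.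

Now the geometry. The optimised saddle point has C2-C1 at 2.06 Å at the transition state. Here the forecast of 2.12 Å for C2-C1 came out 0.06 Å too long, which counts as a hit. The other new contact is found with C4-C6 at 2.52 Å. For this contact, the forecast of 2.62 Å for C4-C6 came out 0.10 Å too long, which counts as a hit. For reference, the path ends with C2-C1 at 1.54 Å at the product end of the path and C4-C6 at 1.56 Å.

How far have the bonds come? One convention is needed: by bond order is meant the Wiberg bond order in the IAO basis, by charge the IAO charge, at B3LYP-D3(BJ)/def2-SVP. In these terms C2-C1 has made 47% of its change in bond order at the transition state, and C4-C6 has made 23% of its change in bond order. On average the two forming bonds stand at 35% of their change in bond order. Inside the chain the calculation finds a C7-C3 bond order of 1.43 and a C2-C7 bond order of 1.38. On the place of the saddle point along the path, the blind forecast that the transition state would be early holds: the transition state is early.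

The electrons move as well: partner A has given up 0.30 e of charge at the transition state. The orbitals give a gap of 2.4 eV from the HOMO of partner A to the LUMO of partner B at B3LYP-D3(BJ)/def2-SVP.

What remains is the height. The convention comes beforehand: barriers are counted from the separated molecules; unless something else is named they are given in free energy (low modes after Grimme, 1 M), in the gas phase, at ωB97M-V/def2-TZVP//B3LYP-D3(BJ)/def2-SVP. Splitting the electronic barrier into its parts, the 21.0 kcal/mol of electronic energy to distort partner A, the 12.2 kcal/mol of electronic energy to distort partner B and the electronic interaction energy of -25.4 kcal/mol between them add up to the barrier of 7.8 kcal/mol in electronic energy above the separated molecules at B3LYP-D3(BJ)/def2-SVP in the gas phase. The product side is reached with a reaction energy of -25.6 kcal/mol in free energy (low modes after Grimme, 1 M) between the separate, relaxed molecules of the two sides at ωB97M-V/def2-TZVP//B3LYP-D3(BJ)/def2-SVP in the gas phase. The climb itself is a barrier in free energy (low modes after Grimme, 1 M) above the separated molecules at ωB97M-V/def2-TZVP//B3LYP-D3(BJ)/def2-SVP in the gas phase that comes to 26.6 kcal/mol. The blind forecast of 26.0 kcal/mol for the barrier in free energy (low modes after Grimme, 1 M) above the separated molecules at ωB97M-V/def2-TZVP//B3LYP-D3(BJ)/def2-SVP in the gas phase came out 0.6 kcal/mol too low, which counts as a hit.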